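`CO[C:8]1=[C:2](Cl)[CH2:5][S:9](=O)(=O)[CH2:4]1>>CO[C:8]([C:2](Cl)=[CH2:5])=[CH2:4].O=[S:9]=O`

`CO[C:8]1=[C:2](C=O)[CH2:5][S:9](=O)(=O)[CH2:4]1>>CO[C:8]([C:2](C=O)=[CH2:5])=[CH2:4].O=[S:9]=O`

One class holds both reactions shown: taken from left to right as drawn, either one is a cheletropic loss of sulfur dioxide from a 3-sulfolene to a diene.

One group separates the two structures: the chloro member has a chlorine atom on C2, and the formyl member has a formyl group on that same atom. On the left-hand side of each reaction stands one molecule, a five-membered ring of S9, C4, C8, C2 and C5, with two oxygen atoms on S9 and a methoxy group on C8. On the right-hand side stand two molecules: sulfur dioxide, which holds S9, and an open chain of four carbons in the sequence C4, C8, C2, C5. In both members C5-S9 breaks and C4-S9 breaks, so the ring is gone. C5-C2 rises to a double bond, C8-C4 rises to a double bond, and C2-C8 drops to a single bond. The changed group stands on C2 on both sides, and C2 is itself an atom whose bonds change: a ring carbon on the left-hand side, an inner carbon of the chain on the right-hand side. On the left-hand side, C5 lies between C2 and S9.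

Which member has the lower, that is the more negative, reaction energy is said only for differences above 1.0 kcal/mol; reactants and products keep their gas-phase structures, and the solvent model is applied to these in a single-point calculation; the four reaction energies are electronic energies, computed at B3LYP-D3(BJ)/def2-SVP; one definition serves both members: right-hand side less left-hand side, taken between the separate, relaxed molecules of the two sides.

The chloro member has a reaction energy of 2.8 kcal/mol in the gas phase, the formyl member one of 7.1 kcal/mol: the chloro member is lower in reaction energy by 4.3 kcal/mol.

The reaction energies in a conductor-like polarizable continuum model of acetonitrile are 5.5 kcal/mol (the chloro member) and 12.7 kcal/mol (the formyl member); the two differ by 7.2 kcal/mol, with the chloro member the lower.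

The difference, the formyl member's reaction energy less the chloro member's, is what a formal exchange would cost or give: the formyl member's reaction forwards together with the chloro member's backwards.

Putting the conductor-like model of acetonitrile in place of the gas phase shifts the chloro member's reaction energy by +2.7 kcal/mol and the formyl member's by +5.6 kcal/mol: the difference goes from +4.3 kcal/mol to +7.2 kcal/mol, a change of 2.9 kcal/mol.

The count for this class covers 365 pairs built from 285 reactions: this change of medium shifts a reaction energy by 3.2 kcal/mol and the difference within a pair by 0.5 kcal/mol, median sizes; in eight pairs out of ten the difference changes by at most 0.9 kcal/mol; a lower member can be named in the gas phase in 269 pairs: in the conductor-like model of acetonitrile the same member is lower in 258, the other in none, and the call is too close in 11; that count includes this pair.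

Given a further pair from this class, take the difference as it stands in the gas phase and use that value in the conductor-like model of acetonitrile: eight pairs out of ten stay within 0.9 kcal/mol; the ranking is kept in 258 of 269 ranked pairs; one reaction energy alone shifts by 3.2 kcal/mol in the median, at least double the 0.5 kcal/mol of a difference; agreement between the two settings is counted; the accuracy of the continuum model is a separate matter.

Held against that rule, this pair's difference changes by 2.9 kcal/mol, outside the rule's 0.9 kcal/mol; in the gas phase as in the conductor-like model of acetonitrile, the lower reaction energy belongs to the chloro member.

How often such an estimate holds was counted on some computed cases of the class; for further cases it may hold less often.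

A basis as small as def2-SVP describes oxidised sulfur poorly. The gas-phase reaction energies are better taken from ωB97M-V/def2-TZVP, which on the same geometries gives +12.2 kcal/mol for the chloro member and +16.5 kcal/mol for the formyl member.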